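Take the reaction as drawn: `CCO/[C:9](=[C:4](\C)[CH-:6][N+:2](C)=[CH2:8])[CH3:7]>>CCO[C:9](/[C:4](C)=[CH:6]\[N:2](C)[CH3:8])=[CH2:7]`. Start on the left and read which groups sit on the reacting atoms. C7 is a methyl group on C9, and H7 is one of its hydrogens. C9 also carries the ethoxy group and is double-bonded to C4. C4 has a methyl group of its own and is joined to C6, a carbon with one hydrogen and a formal negative charge. C6 is bonded to N2, which bears the formal positive charge and a methyl group, and N2 is double-bonded to C8, a methylene end.

What has changed on the right? H7 has moved from C7 to C8: H7-C8 forms and H7-C7 breaks. And the skeleton? C7-C9 rises to a double bond, C9-C4 drops to a single bond, C4-C6 rises to a double bond and N2-C8 drops to a single bond. C8 is now a methyl group on nitrogen, C7 is a methylene, and both formal charges are gone. The step drawn here, read from left to right, is a [1,6] shift of hydrogen from a methyl group, cis to the dipole on the far carbon of the vinyl group, to the methylene end of a vinyl azomethine ylide, giving an N-methyl-1-aminodiene.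

What is open? How high is the barrier of this step? What energy separates the two ends of the path? And how far do these numbers differ from one level to the next?

The saddle point and the minima on both sides were optimised at B3LYP-D3(BJ)/def2-SVP, and every other level you meet today is a single point on those geometries. The level is B3LYP-D3(BJ)/def2-SVP in the gas phase, the energies are given in electronic energy and a barrier is counted from the minimum at the reactant end of the path, unless something else is named. What does the geometry's own level give you? The calculation gives a barrier that comes to 2.8 kcal/mol above the minimum at the reactant end of the path, in electronic energy at B3LYP-D3(BJ)/def2-SVP in the gas phase. And the two ends of the path? The step as a whole comes with a reaction energy of -24.9 kcal/mol between the minima at the two ends of the path, in electronic energy at B3LYP-D3(BJ)/def2-SVP in the gas phase.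

Now keep the functional and change the basis set. What do you get? For the barrier you now have a barrier that comes to 5.2 kcal/mol above the minimum at the reactant end of the path, in electronic energy at B3LYP-D3(BJ)/def2-TZVP//B3LYP-D3(BJ)/def2-SVP in the gas phase. For the step as a whole you have a reaction energy of -23.8 kcal/mol between the minima at the two ends of the path, in electronic energy at B3LYP-D3(BJ)/def2-TZVP//B3LYP-D3(BJ)/def2-SVP in the gas phase. Going from B3LYP-D3(BJ)/def2-SVP to B3LYP-D3(BJ)/def2-TZVP//B3LYP-D3(BJ)/def2-SVP, in electronic energy in the gas phase, raises the barrier, counted from the minimum at the reactant end of the path, by 2.4 kcal/mol.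

Next, change the functional and the basis set with it, and take M06-2X/6-311+G(d,p). What is the barrier there? On those same geometries you get a barrier that comes to 7.4 kcal/mol above the minimum at the reactant end of the path, in electronic energy at M06-2X/6-311+G(d,p)//B3LYP-D3(BJ)/def2-SVP in the gas phase. Across the step you find a reaction energy of -26.0 kcal/mol between the minima at the two ends of the path, in electronic energy at M06-2X/6-311+G(d,p)//B3LYP-D3(BJ)/def2-SVP in the gas phase. Going from B3LYP-D3(BJ)/def2-SVP to M06-2X/6-311+G(d,p)//B3LYP-D3(BJ)/def2-SVP, in electronic energy in the gas phase, raises the barrier, counted from the minimum at the reactant end of the path, by 4.6 kcal/mol.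

And the remaining one, ωB97M-V/def2-TZVP? Here you find a barrier that comes to 7.3 kcal/mol above the minimum at the reactant end of the path, in electronic energy at ωB97M-V/def2-TZVP//B3LYP-D3(BJ)/def2-SVP in the gas phase. The step as a whole carries a reaction energy of -27.5 kcal/mol between the minima at the two ends of the path, in electronic energy at ωB97M-V/def2-TZVP//B3LYP-D3(BJ)/def2-SVP in the gas phase. Going from B3LYP-D3(BJ)/def2-SVP to ωB97M-V/def2-TZVP//B3LYP-D3(BJ)/def2-SVP, in electronic energy in the gas phase, raises the barrier, counted from the minimum at the reactant end of the path, by 4.5 kcal/mol.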